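What sits at the reacting atoms in `Cl[C:9]1=[CH:6]C[CH:5]=[CH:3]1.CC1(C)CC(C)(C)[C:2]1=[S:4]>>CC1(C)CC(C)(C)[C:2]12[C@H:6]1C[C@H:5]([CH:3]=[C:9]1Cl)[S:4]2`: chlorine on C9, right beside the diene end C6, and on either side of the thiocarbonyl carbon C2 a ring carbon with two methyl groups. As drawn, from left to right, this step is a hetero-Diels-Alder reaction of a diene with a thiocarbonyl compound. The diene is `Cl[C:9]1=[CH:6]C[CH:5]=[CH:3]1`, a five-membered carbon ring with the double bonds C6-C9 and C3-C5 joined by the single bond C9-C3; its ends, C6 and C5, each bear one hydrogen and are linked through the ring's methylene carbon. The partner `CC1(C)CC(C)(C)[C:2]1=[S:4]` is a four-membered carbon ring with a methylene opposite C2, and S4 is double-bonded to C2 outside that ring. Two bonds form: C6-C2 at the diene end beside the chlorine, and C5-S4 at the other end. C2-S4 drops to a single bond, C6-C9 drops to a single bond, C3-C5 drops to a single bond, and C9-C3 rises to a double bond. New in `CC1(C)CC(C)(C)[C:2]12[S:4][C@H:5]1[CH:3]=[C:9](Cl)[C@@H:6]2C1` is a six-membered ring of C2, S4, C5, C3, C9 and C6, with the methylene bridging C5 and C6. C2 is now a spiro atom bearing sulfur and C6, shared with the four-membered ring; C5 and C6 are bridgeheads, and the chlorine stands on the new double bond. Gas phase, electronic energies, barriers from the separated molecules; the geometries come from B3LYP-D3(BJ)/def2-SVP. At M06-2X/def2-TZVP this step's barrier is 15.2 kcal/mol, at ωB97M-V/def2-TZVP 15.1 kcal/mol: a move by -0.1 kcal/mol. The moves of 148 steps computed alike in its class have the median +0.6 kcal/mol; eight of ten of those steps lie between -0.5 kcal/mol and +1.2 kcal/mol: this step lies inside that span. In size the class's median move, +0.6 kcal/mol, stays under the allowance, so the allowance matters more; for a next step computed alike, put the ωB97M-V/def2-TZVP barrier at the M06-2X/def2-TZVP barrier plus the class's median, allowance 1.1 kcal/mol: for eight of ten or more of the counted steps the allowance was enough. With no median added, this step's two barriers, 15.2 kcal/mol and 15.1 kcal/mol, are 0.1 kcal/mol apart; with the median added the sum reads 15.8 kcal/mol and misses by 0.7 kcal/mol: within the allowance; on this step the median added makes the miss larger, not smaller. This step is one of the 148 steps counted.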